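`C=[C:8]=[CH:2][C:4](C)(N)[O:5]C`

A methyl group, an amino group and a methoxy group sit on the saturated carbon C4, and its neighbour C2, which bears one hydrogen, is one end of the allene unit in the step `C=[C:8]=[CH:2][C:4](C)(N)[O:5]C>>C=[C:8]([O:5]C)/[CH:2]=[C:4](/C)N`. This step is classed by the bonds that change in it: a carbon-oxygen bond forms, a carbon-oxygen bond breaks, a carbon-carbon single bond becomes a double bond and a carbon-carbon double bond becomes a single bond; the other members are steps that start from one molecule, taken from two public data sets and computed anew, that share this pattern. For the class it counts which bonds change and which of them share an atom, nothing else in the molecule; no member has more than 10 non-hydrogen atoms. The reactant `C=[C:8]=[CH:2][C:4](C)(N)[O:5]C` is an open-chain allene: C2 is double-bonded to the middle allene carbon C8, which is double-bonded to a terminal methylene group and bears no hydrogen. C4 and C8 are both bonded to C2 and stand one atom apart. The oxygen O5 links C4 to the methyl group of the methoxy group. The C4-O5 bond breaks and the C8-O5 bond forms. In the same step, C8-C2 drops to a single bond and C4-C2 rises to a double bond. At the saddle point, the reacting atoms C8, C2, C4 and O5 form a ring of four atoms. The product `C=[C:8](/[CH:2]=[C:4](/C)N)[O:5]C` is a conjugated diene: C8 now bears the methoxy group beside its methylene group, and C4, now a doubly bonded carbon, bears the methyl and amino groups. On geometries from B3LYP-D3(BJ)/def2-SVP throughout: electronic energies in the gas phase, with barriers from the minimum at the reactant end of the path. From M06-2X/def2-TZVP to ωB97M-V/def2-TZVP this step's barrier goes from 53.0 kcal/mol to 49.0 kcal/mol: by -4.0 kcal/mol. Its class, 302 steps computed alike, has a median of -3.6 kcal/mol for that change, with eight of ten from -4.7 kcal/mol to -2.9 kcal/mol: this step lies inside that span. For a next step of this class computed alike, add the class's median to its barrier at M06-2X/def2-TZVP and allow 1.1 kcal/mol either way for the barrier at ωB97M-V/def2-TZVP: in the class itself that held for eight of ten or more of the steps. Left as it stands, this step's 53.0 kcal/mol at M06-2X/def2-TZVP lies 4.0 kcal/mol from its barrier at ωB97M-V/def2-TZVP; with the median added the sum reads 49.4 kcal/mol and misses by 0.4 kcal/mol: within the allowance. This step is one of the 302 steps counted.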